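`CC[N+:8](=[CH2:4])[O-:6].C[C:5]#[CH:9]>>CC[N:8]1[CH2:4][C:5](C)=[CH:9][O:6]1`

`c1ccc([N+:8](=[CH2:4])[O-:6])cc1.C[C:5]#[CH:9]>>C[C:5]1=[CH:9][O:6][N:8](c2ccccc2)[CH2:4]1`

One class holds both reactions shown: taken from left to right as drawn, either one is a 1,3-dipolar cycloaddition of a nitrone to an alkyne.

In both reactions the left-hand side holds the same alkyne, propyne, whose triple bond joins C5, the carbon bearing the methyl group, to the terminal carbon C9. Beside it stands the same nitrone unit: the methylene carbon C4 is doubly bonded to N8, which carries a formal positive charge and is singly bonded to O6, which carries a formal negative charge. The right-hand side of each reaction is one neutral molecule with a ring of five atoms: N8, C4, C5, C9 and O6, with O6 joined back to N8. This ring holds two bonds that the left-hand side lacks, C4-C5 and O6-C9. C4-N8 drops to a single bond, C5-C9 is a double bond on the right-hand side where the left-hand side has a triple bond, and the formal charges on N8 and O6 are gone. The one group changed is the substituent on N8: an ethyl group in the ethyl member, a phenyl group in the phenyl member. On each side of either reaction this group stands directly on N8, an atom whose bonds change, and it has no bond to C4, C5, C9 or O6.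

Either member's reaction energy is a difference between the separate, relaxed molecules of the two sides: right-hand side less left-hand side; lower means more negative or less positive, and a lower member is named only where the two differ by more than 1.0 kcal/mol; neither the kind of energy nor the level changes: each number is an electronic reaction energy at B3LYP-D3(BJ)/def2-SVP; structures are not part of the comparison: reactants and products are the gas-phase ones in both media.

Taken in the gas phase, the reaction energy is -47.8 kcal/mol in the ethyl member's case and -52.9 kcal/mol in the phenyl member's: the phenyl member is lower in reaction energy by 5.1 kcal/mol.

The ethyl member's reaction energy in a conductor-like polarizable continuum model of toluene amounts to -45.0 kcal/mol, the phenyl member's to -50.2 kcal/mol, so that the phenyl member lies 5.2 kcal/mol lower.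

The phenyl member's reaction energy less the ethyl member's equals the energy of an exchange on paper, in which the phenyl member's reaction runs forwards and the ethyl member's backwards.

The shifts from the gas phase to the conductor-like model of toluene are +2.8 kcal/mol (the ethyl member) and +2.7 kcal/mol (the phenyl member); that takes the difference from -5.1 kcal/mol to -5.2 kcal/mol: a change of 0.1 kcal/mol.

For 301 pairs from 307 reactions of the class, 0.2 kcal/mol is the median size of a difference's change, 2.9 kcal/mol that of a reaction energy's shift; in eight pairs out of ten the change is 0.5 kcal/mol or less; 193 pairs can be ranked in the gas phase, and in the conductor-like model of toluene the ranking is unchanged in 183, reversed in none and lost, as too close, in 10; that count includes this pair.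

For one more pair from the class, no correction is applied: the difference in the gas phase is taken over in the conductor-like model of toluene, and eight times out of ten that misses by 0.5 kcal/mol or less; of the 193 ranked pairs the ranking survives in 183; for a single reaction energy the median shift is 2.9 kcal/mol, two times the difference's 0.2 kcal/mol or more; the counts compare one setting with the other and give no verdict on the continuum model.

Held against that rule, this pair's difference changes by 0.1 kcal/mol, within the rule's 0.5 kcal/mol; the phenyl member stays the lower member, in the gas phase and in the conductor-like model of toluene.

How often such an estimate holds was counted on some computed cases of the class; for further cases it may hold less often.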